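`COC(=O)[C:8]1=[C:6](c2ccc(F)cc2)[O:10][C:5](=[O:1])[C:9]1=[O:3]`

The reactant is a five-membered ring with one ring oxygen. In it, C5 carries the exocyclic oxygen O1 and stands between the ring oxygen O10 and C9, which carries O3. C8, the neighbour of C9, bears the ester group, and C6, double-bonded to C8 and single-bonded to O10, bears the fluorophenyl group. The step as drawn is `COC(=O)[C:8]1=[C:6](c2ccc(F)cc2)[O:10][C:5](=[O:1])[C:9]1=[O:3]>>COC(=O)[C:8]([C:6](c1ccc(F)cc1)=[O:10])=[C:9]=[O:3].[C-:5]#[O+:1]`. As drawn, from left to right, this step is a loss of carbon monoxide from a furan-2,3-dione to an alpha-oxoketene. Two bonds break, O10-C5 and C5-C9, and C5 leaves with O1 as carbon monoxide. In the drawn products, C8-C6 drops to a single bond, while C9-C8 and O10-C6 each rise to a double bond and C5-O1 rises to a triple bond.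

From these structures the forecaster reasoned that a carbon-carbon bond between two adjacent carbonyl carbons should be weak. It also expected the polar ring carbon-oxygen bond to stretch easily. The forecaster judged that the very stable departing molecule would compensate for the bonds lost. A thermal barrier was still expected, because two sigma bonds would have to break before the ring electrons had relaxed into the cumulene. The forecaster argued that the ester and aryl ketone groups would delocalize the developing ketene and lower that barrier somewhat. It thought ketenes intrinsically high in energy and expected the step to be mildly uphill in electronic energy.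

Barriers are counted from the reactant at its lowest located minimum; unless something else is named they are given in electronic energy, in the gas phase, at ωB97M-V/def2-TZVP//B3LYP-D3(BJ)/def2-SVP. How high does the saddle point stand? The calculation arrives at a barrier in electronic energy above the reactant at its lowest located minimum at ωB97M-V/def2-TZVP//B3LYP-D3(BJ)/def2-SVP in the gas phase that comes to 28.1 kcal/mol. On the height of this climb, the blind forecast of 32.0 kcal/mol for the barrier in electronic energy above the reactant at its lowest located minimum at ωB97M-V/def2-TZVP//B3LYP-D3(BJ)/def2-SVP in the gas phase came out 3.9 kcal/mol too high.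

The same structures can be taken through other levels. With the saddle point and the minima on both sides kept as optimised at B3LYP-D3(BJ)/def2-SVP, the barrier in electronic energy above the reactant at its lowest located minimum in the gas phase comes to 31.4 kcal/mol at B3LYP-D3(BJ)/def2-SVP, 31.5 kcal/mol at M06-2X/6-31G(d), 34.1 kcal/mol at PBE0-D3(BJ)/def2-TZVP and 28.1 kcal/mol at ωB97M-V/def2-TZVP. Two comparisons run against the level of the geometry. Set against B3LYP-D3(BJ)/def2-SVP, M06-2X/6-31G(d)//B3LYP-D3(BJ)/def2-SVP moves the barrier, counted from the reactant at its lowest located minimum, by 0.1 kcal/mol, which counts as about the same, both in electronic energy in the gas phase. Set against B3LYP-D3(BJ)/def2-SVP, PBE0-D3(BJ)/def2-TZVP//B3LYP-D3(BJ)/def2-SVP raises the barrier, counted from the reactant at its lowest located minimum, by 2.7 kcal/mol, both in electronic energy in the gas phase.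

The path ends with a reaction energy of 9.8 kcal/mol in electronic energy between the minima at the two ends of the path at ωB97M-V/def2-TZVP//B3LYP-D3(BJ)/def2-SVP in the gas phase. The geometry's own level gives a reaction energy of 18.8 kcal/mol in electronic energy between the minima at the two ends of the path at B3LYP-D3(BJ)/def2-SVP in the gas phase. The step also has a reaction energy of 11.9 kcal/mol in electronic energy between the separate, relaxed molecules of the two sides at ωB97M-V/def2-TZVP//B3LYP-D3(BJ)/def2-SVP in the gas phase. The blind forecast of 8.0 kcal/mol for the reaction energy in electronic energy between the separate, relaxed molecules of the two sides at ωB97M-V/def2-TZVP//B3LYP-D3(BJ)/def2-SVP in the gas phase came out 3.9 kcal/mol too low.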